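Two bonds have to be broken and none has to be made in `C[C@H]1[C@@H](S(C)(=O)=O)[C@@H:4]2[C:7](=O)[O:3][C@H:2]1[CH:1]=[CH:9]2>>O=[C:7]=[O:3].C[C@H]1[C@@H](S(C)(=O)=O)[CH:4]=[CH:9][CH:1]=[CH:2]1`: C4-C7 and C2-O3. The step drawn here, read from left to right, is a retro-Diels-Alder loss of carbon dioxide from the bicyclic adduct of a 2-pyrone and an alkene. In the reactant, C2 and C4 are the bridgeheads of a bicyclic frame with three bridges of two atoms each: the lactone unit C7 and O3, the alkene C1 and C9, and a saturated pair of carbons. Of that pair, one carbon carries the methyl group and is bonded to C2, and the other carries the methylsulfonyl group and is bonded to C4. Cutting C4-C7 and C2-O3 removes the lactone bridge as one molecule, carbon dioxide, in which O3-C7 rises to a double bond. The remaining ring has six carbons. In it, C4-C9 and C1-C2 each rise to a double bond and C9-C1 drops to a single bond. The result is a conjugated diene whose two saturated carbons keep the methyl and methylsulfonyl groups.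

The saddle point and the minima on both sides of it were optimised at B3LYP-D3(BJ)/def2-SVP; each other level is a single point on those geometries. How high is the barrier to this step at each level, and how far apart do the levels put it for this one saddle point? What energy separates the two sides? The setting, unless another is named: electronic energy, B3LYP-D3(BJ)/def2-SVP, the gas phase; a barrier is measured from the reactant at its lowest located minimum. For this saddle point, from B3LYP-D3(BJ)/def2-SVP to B3LYP/6-31G(d)//B3LYP-D3(BJ)/def2-SVP the barrier, counted from the reactant at its lowest located minimum, moves by 0.5 kcal/mol, which counts as about the same; both barriers are in electronic energy in the gas phase. Next in the series of levels, from B3LYP-D3(BJ)/def2-SVP to PBE0-D3(BJ)/def2-SVP//B3LYP-D3(BJ)/def2-SVP the barrier, counted from the reactant at its lowest located minimum, rises by 5.5 kcal/mol; both barriers are in electronic energy in the gas phase. For the step that expels carbon dioxide, with the saddle point and the minima on both sides kept as optimised at B3LYP-D3(BJ)/def2-SVP, the barrier in electronic energy above the reactant at its lowest located minimum in the gas phase comes to 31.2 kcal/mol at B3LYP-D3(BJ)/def2-SVP, 30.7 kcal/mol at B3LYP/6-31G(d) and 36.7 kcal/mol at PBE0-D3(BJ)/def2-SVP.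

Now the two sides of the reaction, with carbon dioxide and the diene apart from each other. On the optimised minima, the calculation gives a reaction energy of -4.3 kcal/mol in electronic energy between the separate, relaxed molecules of the two sides at B3LYP-D3(BJ)/def2-SVP in the gas phase. The single points on those minima give a reaction energy of -9.1 kcal/mol in electronic energy between the separate, relaxed molecules of the two sides at B3LYP/6-31G(d)//B3LYP-D3(BJ)/def2-SVP in the gas phase, and a reaction energy of 3.3 kcal/mol in electronic energy between the separate, relaxed molecules of the two sides at PBE0-D3(BJ)/def2-SVP//B3LYP-D3(BJ)/def2-SVP in the gas phase.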